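`C[S:6][O:3][CH2:2][C:7]#[C:4]c1ccc(C(F)(F)F)cc1`

Bonds to make and break: C4-S6 forms, C2-O3 breaks, and the reaction as drawn is `C[S:6][O:3][CH2:2][C:7]#[C:4]c1ccc(C(F)(F)F)cc1>>C[S@@:6](=[O:3])[C:4](c1ccc(C(F)(F)F)cc1)=[C:7]=[CH2:2]`.

The step drawn here, read from left to right, is a [2,3]-sigmatropic rearrangement of a propargylic sulfenate to an allenyl sulfoxide.

Reading the reactant along its chain: a methyl group sits on S6, S6 is joined to O3 by a single bond, O3 is joined to the methylene carbon C2, C2 is joined to C7, and C7 is joined to C4 by the triple bond. C4 carries the aryl ring, and that ring has a trifluoromethyl group para to C4. Sulfur starts with two single bonds, one to the methyl carbon and one to O3. Oxygen starts between sulfur and carbon. S6 and C4 are unbonded in the reactant, with O3, C2 and C7 lying between them along the chain.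

Beside the bond that forms and the bond that breaks, three bonds change order as drawn. C7-C2 rises to a double bond, O3-S6 rises to a double bond, and C4-C7 goes from triple to double. The methyl group, the aryl ring and the trifluoromethyl group keep all their own bonds, and they stay on the same atoms throughout.

The product `[CH2:2]=[C:7]=[C:4](c1ccc(C(F)(F)F)cc1)[S@@:6](C)=[O:3]` has a sulfoxide at S6, drawn with one configuration at sulfur, attached to C4 of an allene that ends in the methylene carbon C2. C4 now bears sulfur and the aryl ring. At the saddle point the reacting atoms S6, O3, C2, C7 and C4 form a ring of five atoms.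

Both barriers are electronic energies in the gas phase, counted from the reactant at its lowest located minimum, on geometries from B3LYP-D3(BJ)/def2-SVP. This step's barrier is 21.3 kcal/mol at B3LYP-D3(BJ)/def2-SVP and 21.7 kcal/mol at ωB97M-V/def2-TZVP: it moves by +0.4 kcal/mol. Its class, 65 steps computed alike, has a median of +1.4 kcal/mol for that change, with eight of ten from 0.0 kcal/mol to +2.8 kcal/mol: this step lies inside that span. In eight of ten or more of these steps the class's median, added to the barrier at B3LYP-D3(BJ)/def2-SVP, gave the barrier at ωB97M-V/def2-TZVP to within 1.4 kcal/mol: on a next step of the class computed alike allow for that much. On this step itself 21.3 kcal/mol with the median added gives 22.7 kcal/mol, 1.0 kcal/mol from the 21.7 kcal/mol at ωB97M-V/def2-TZVP: within that allowance; taken as it is, the barrier at B3LYP-D3(BJ)/def2-SVP misses that at ωB97M-V/def2-TZVP by 0.4 kcal/mol; this step is itself among the 65 steps counted.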